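I start with the drawing: `C[CH:7]([CH3:1])[Se@:4](c1ccc(C#N)cc1)=[O:5]>>C[CH:7]=[CH2:1].N#Cc1ccc([Se:4][OH:5])cc1`.

Se4 is the centre. It carries three groups: O5 by a double bond, an aryl ring with a cyano group para to the selenium, and C7. C7 is the central carbon of an isopropyl group. It bears a methyl group and C1, and C1 is the other methyl carbon. H1 stands on C1.

Now the right side. There are two molecules. In the first, C7 and C1 are joined by a double bond, and the methyl group stays on C7. In the second, Se4 keeps the aryl ring and holds O5 by a single bond, and the former H1 stands on O5. I count the drawn changes. One bond forms: H1-O5. Two bonds break: H1-C1 and C7-Se4. C1-C7 rises to a double bond.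

The step drawn here, read from left to right, is a selenoxide syn elimination.

So what do I mean by the barrier of this step? How high is it? From which point do I count it? How far does the number move when I keep the geometries and change the level? And how far does it move when a continuum medium surrounds the molecules?

I need a convention now. Here the level is ωB97M-V/def2-TZVP//B3LYP-D3(BJ)/def2-SVP in the gas phase, energies are told in electronic energy and a barrier is measured from the reactant at its lowest located minimum, save where something else is named. The calculation gives a barrier of 25.2 kcal/mol at ωB97M-V/def2-TZVP//B3LYP-D3(BJ)/def2-SVP in the gas phase, in electronic energy, above the reactant at its lowest located minimum.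

Next, the starting point. The left side is a single molecule. The minimum at the reactant end of the path is a starting point of its own. Counted from it, the step shows a barrier of 25.2 kcal/mol at ωB97M-V/def2-TZVP//B3LYP-D3(BJ)/def2-SVP in the gas phase, in electronic energy, above the minimum at the reactant end of the path.

Now the level. I hold the geometries still and change only the method. The barrier in electronic energy above the reactant at its lowest located minimum in the gas phase, always with the saddle point and the minima on both sides as optimised at B3LYP-D3(BJ)/def2-SVP, comes to 16.9 kcal/mol at B3LYP-D3(BJ)/def2-SVP, 22.7 kcal/mol at ωB97X-D/def2-SVP, 25.7 kcal/mol at ωB97X-D/def2-TZVP and 25.2 kcal/mol at ωB97M-V/def2-TZVP. I measure each shift against the geometry's own level. Going from B3LYP-D3(BJ)/def2-SVP to ωB97X-D/def2-SVP//B3LYP-D3(BJ)/def2-SVP, in electronic energy in the gas phase, raises the barrier, counted from the reactant at its lowest located minimum, by 5.8 kcal/mol. I keep that reference for the next one. Going from B3LYP-D3(BJ)/def2-SVP to ωB97X-D/def2-TZVP//B3LYP-D3(BJ)/def2-SVP, in electronic energy in the gas phase, raises the barrier, counted from the reactant at its lowest located minimum, by 8.8 kcal/mol.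

Then the surroundings. I have two solvents with two continuum models each, and I take them one at a time. The barrier, counted from the reactant at its lowest located minimum, rises by 2.1 kcal/mol on the way from the gas phase into a conductor-like polarizable continuum model of acetonitrile, at B3LYP-D3(BJ)/def2-SVP, in electronic energy. The second model of that solvent comes next. The barrier, counted from the reactant at its lowest located minimum, rises by 1.8 kcal/mol on the way from the gas phase into the SMD (solvation model based on density) continuum model of acetonitrile, at B3LYP-D3(BJ)/def2-SVP, in electronic energy. Now I change the solvent. The barrier, counted from the reactant at its lowest located minimum, rises by 1.1 kcal/mol on the way from the gas phase into a conductor-like polarizable continuum model of toluene, at B3LYP-D3(BJ)/def2-SVP, in electronic energy. One model remains. The barrier, counted from the reactant at its lowest located minimum, moves by 0.7 kcal/mol on the way from the gas phase into the SMD (solvation model based on density) continuum model of toluene, at B3LYP-D3(BJ)/def2-SVP, in electronic energy: the two values count as about the same.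

Where does the step lead? I turn to the far end of the path. The step has a -5.5 kcal/mol reaction energy at B3LYP-D3(BJ)/def2-SVP in the gas phase, in electronic energy, between the minima at the two ends of the path. It has a -3.0 kcal/mol reaction energy at ωB97M-V/def2-TZVP//B3LYP-D3(BJ)/def2-SVP in the gas phase, in electronic energy, between the minima at the two ends of the path.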